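Given `CC[C:2](=O)[O:7]/[C:9](C)=[N:5]/c1ccco1>>CC[C:2](=O)[N:5](c1ccco1)[C:9](C)=[O:7]`, a forecaster would see at once an acyl group that should migrate from O7 to N5. The step drawn here, read from left to right, is a Mumm rearrangement. In the drawn reactant, C2 carries an ethyl group and a carbonyl oxygen and is bonded to O7. O7 is bonded to C9, which also carries a methyl group and is joined by a double bond to N5. N5 bears the furan ring, a ring of five atoms, one of them oxygen. In the drawn product, N5 is bonded to C2, to C9 and to that ring, and the two carbonyl groups of an imide stand on it. N5-C2 forms and O7-C2 breaks in this step, while C9-N5 drops to a single bond and C9-O7 rises to a double bond.

The forecaster reasoned that the shift should be concerted, with N5, C9, O7 and C2 all partly bonded at the saddle point. It reasoned that the carbonyl oxygen on C2 would act as an electron sink during the attack of N5. The forecaster pictured C2 as briefly tetrahedral-like, with both heteroatoms partly attached. The ethyl group was thought to make C2 somewhat less electrophilic and to raise the barrier a little. The forecaster argued that the furan ring would draw the nitrogen lone pair into itself and reduce its nucleophilicity. It reasoned that this cost should stay limited, given the electron-rich character of the ring. The forecaster inferred a figure for the barrier from these effects and from the poor orbital overlap it expected in the cyclic arrangement. The imide, with two carbonyl groups conjugated to nitrogen, was thought to be much more stable than the reactant, and the forecaster concluded that the transition state should not be late. The forecaster guessed that N5-C2 and O7-C2 would both be well stretched at the transition state, and that the transition state would sit centrally between reactant and product.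

The calculation now takes over, and the energy of the step is the opening question. The setting, unless another is named: free energy (low modes after Grimme, 1 atm), ωB97M-V/def2-TZVP//B3LYP-D3(BJ)/def2-SVP, the gas phase, with a barrier measured from the minimum at the reactant end of the path. The calculation gives a 17.6 kcal/mol barrier in free energy (low modes after Grimme, 1 atm) above the minimum at the reactant end of the path at ωB97M-V/def2-TZVP//B3LYP-D3(BJ)/def2-SVP in the gas phase. The blind forecast of 27.0 kcal/mol for the barrier in free energy (low modes after Grimme, 1 atm) above the minimum at the reactant end of the path at ωB97M-V/def2-TZVP//B3LYP-D3(BJ)/def2-SVP in the gas phase turned out 9.4 kcal/mol too high. Across the whole step stands a -13.1 kcal/mol reaction energy in free energy (low modes after Grimme, 1 atm) between the minima at the two ends of the path at ωB97M-V/def2-TZVP//B3LYP-D3(BJ)/def2-SVP in the gas phase.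

The geometry comes next, beginning with the bond that breaks. The optimised structures show O7-C2 at 1.40 Å at the reactant end of the path and O7-C2 at 1.83 Å at the transition state. The forecast of 1.85 Å for O7-C2 turned out 0.02 Å too long, which counts as a hit. The new bond appears at the saddle point with N5-C2 at 1.90 Å. The forecast of 1.95 Å for N5-C2 turned out 0.05 Å too long, which counts as a hit. The finished imide has N5-C2 at 1.44 Å at the product end of the path.

Bond orders and charges describe the same saddle point in electronic terms. The bond orders are of Wiberg's kind, in the IAO basis and the charges are IAO charges, at B3LYP-D3(BJ)/def2-SVP. The two bonds at the acyl carbon carry an N5-C2 bond order of 0.41 at the transition state and an O7-C2 bond order of 0.42. The two bonds at the methyl-bearing carbon carry a C9-O7 bond order of 1.37 and a C9-N5 bond order of 1.43. The departing oxygen has a charge of -0.32 e on O7 at the reactant end of the path, beside a charge of -0.43 e on O7 at the transition state. The nitrogen has a charge of -0.33 e on N5 at the reactant end of the path, beside a charge of -0.29 e on N5 at the transition state. The acyl carbon has a charge of 0.54 e on C2 at the reactant end of the path, beside a charge of 0.50 e on C2 at the transition state.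

How far the step has come at the saddle point remains as the closing question. N5-C2 has made 40% of its change in bond order, and O7-C2 has made 55% of its change in bond order. On average the two forming and breaking bonds stand at 47% of their change in bond order, with a synchronicity of 0.84 at the transition state. The blind forecast that the transition state would be central holds: the saddle point is central.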